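Notes to self on the ring closure of `C/[CH:7]=[C:2](\N)[N:1]=[O:9]`, starting at the reactant end of the path, where all bonds are still as drawn. The chain that matters runs C7, C2, N1, O9. C7 carries a methyl group and a hydrogen and is double-bonded to C2. C2 carries the amino group and a single bond to N1. N1 is double-bonded to O9, and O9 has nothing else attached. C7 and O9 are the two ends of this chain and are not bonded to each other.

The product is `C[CH:7]1[O:9][N:1]=[C:2]1N`. Here O9 is bonded to C7, so the chain has become a ring of four atoms as drawn. In bookkeeping terms: C7-O9 forms. C2-C7 drops to a single bond. C2-N1 rises to a double bond. N1-O9 drops to a single bond. Only one bond is new and none is broken outright; the other three only shift their order. The methyl and amino groups stay where they are.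

Things I want answered as I walk the path. Where in the stretch of bond changes does the transition state lie? Do the four changes go in one stage or in several? How long is C7-O9 at the top, and how high is the top? How much energy is still left when the ring is almost closed?

Conventions, so I don't mix things up when I reread this: bond orders are Wiberg bond orders in the IAO basis, and what follows is electronic energy at B3LYP-D3(BJ)/def2-SVP in the gas phase wherever nothing else is named, with each barrier counted from the minimum at the reactant end of the path.

On the question of staging, along the path the bonds change in one stage. For the position of the saddle point, the transition state lies at 48% of the stretch of the path in which the bonds change, and judged by how far the bond changes have come, the transition state is central. At the saddle point the reacting atoms make a ring of four atoms, the same C7, C2, N1, O9 set.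

The thing to look at near the top is the gap between the two chain ends, C7 and O9. In the calculation, 49% into the stretch of the path in which the bonds change, the electronic energy at B3LYP-D3(BJ)/def2-SVP in the gas phase stands at 31.6 kcal/mol above the minimum at the reactant end of the path; C7-O9 is 2.03 Å long (bond order 0.57).

That gives the height of the climb. The path's own level yields a barrier of 31.6 kcal/mol in electronic energy above the minimum at the reactant end of the path at B3LYP-D3(BJ)/def2-SVP in the gas phase. A single-point check on the same geometries yields a barrier of 31.8 kcal/mol in electronic energy above the minimum at the reactant end of the path at ωB97M-V/def2-TZVP//B3LYP-D3(BJ)/def2-SVP in the gas phase.

Next, move toward the product end and keep watching the same contact, C7-O9, along with the energy held there. Close to the end of the stretch, 96% into the stretch of the path in which the bonds change, the electronic energy at B3LYP-D3(BJ)/def2-SVP in the gas phase stands at 13.9 kcal/mol above the minimum at the reactant end of the path; C7-O9 is 1.64 Å long (bond order 0.89).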